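Let us put two drawings on the board, `[C:11](=[CH2:9])=[CH2:14].C/C=[N:12]\C>>C/C=[N+:12](\C)[C:11](=[CH2:9])[CH2-:14]` and `O[C:3](O)=[O:13].C/[CH:2]=[CH:4]/[OH:10]>>C[CH:2]([C:3](O)(O)[OH:13])[CH:4]=[O:10]`, and call them the first reaction and the second reaction, in that order. Of the addition of an imine nitrogen to the central carbon of allene and the addition of an enol carbon to carbonic acid with a hydrogen handed across, which has the higher barrier in electronic energy, which in free energy, and how wide is the gap in each?

We begin with the first reaction and read its left side. One partner is allene, `[CH2:9]=[C:11]=[CH2:14]`: three carbons in a row joined by two double bonds. The labels call the central carbon C11 and the two methylene ends C9 and C14. Each end carries two hydrogens, and C11 carries none. The other partner, `C/C=[N:12]\C`, is an imine: a carbon-nitrogen double bond with a methyl group on the carbon and another methyl group on the nitrogen, N12. The imine carbon also bears one hydrogen, and the drawing gives it no label.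

Across the arrow stands one molecule, `[CH2:9]=[C:11]([CH2-:14])/[N+:12](C)=C/C`, holding all seven heavy atoms. The one new bond is N12-C11, which forms between the imine nitrogen and the central carbon of allene. C14-C11 drops to a single bond. The drawing shows C9 double-bonded to C11 on both sides of the arrow. Now we count bonds atom by atom, a double bond counting as two. C11 holds four bonds on both sides: two double bonds at the start, and at the end a double bond to C9 with single bonds to C14 and N12. N12 goes from three bonds to four and carries a formal plus charge. C14 goes from four bonds to three and carries a formal minus charge. The two charges cancel, so the product is neutral overall, and the atoms that bear them are both attached to C11. Every hydrogen stays on the atom that holds it at the start, and no bond breaks in this reaction.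

Now the second reaction. Its partners are carbonic acid, `[O:13]=[C:3](O)O`, and an enol, `C/[CH:2]=[CH:4]/[OH:10]`. Carbonic acid is a single carbon, C3, with two hydroxyl groups and a double bond to O13. The enol is a chain of three carbons: a methyl group on C2, a double bond between C2 and C4, and on C4 a hydroxyl group whose oxygen is O10 and whose hydrogen is H10. C2 and C4 carry one further hydrogen each. Two bonds form here: C3-C2 joins the two molecules through carbon, and O13-H10 puts the enol's hydrogen on the oxygen of carbonic acid. One bond breaks, O10-H10, which takes that hydrogen off the enol oxygen. C2-C4 drops to a single bond, C4-O10 rises to a double bond and C3-O13 drops to a single bond. Walking along these labels we pass H10, O10, C4, C2, C3 and O13 and come back to H10, and at the saddle point the reacting atoms form a ring of six atoms.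

At the end of the arrow stands `C[CH:2]([CH:4]=[O:10])[C:3](O)(O)[OH:13]`. C4 is now the carbon of an aldehyde group, with O10 as its oxygen. C3 carries three hydroxyl groups, one of them built from O13 and H10. C2 sits between C3 and C4 and also bears the methyl group and a hydrogen, four different neighbours in all. The same bond count that we ran on allene gives four on every carbon and two on every oxygen on both sides of this arrow, so no formal charge appears anywhere. Hydroxyl groups number three at the start and three at the end, but their places differ: the one on C4 is gone and a new one stands on C3.

Now we set the two drawings side by side. Each one joins two neutral molecules, and in each the central carbon of one partner, allene in the first reaction and carbonic acid in the second reaction, takes on a new neighbour. The new bond between the partners is carbon to nitrogen in the first reaction and carbon to carbon in the second reaction. Two bonds change in the first reaction and six in the second reaction. The first product holds two formal charges and the second holds none. Nitrogen appears in the first reaction alone, and oxygen in the second reaction alone; the second drawing holds eight heavy atoms. For the allene addition and the enol addition, we note that one or more of the bonds that form or break in the second reaction end at a hydrogen atom, in the first reaction none does; both start from two molecules and end as one; the two are paired because their electronic barriers lie within 5.0 kcal/mol, their heavy atoms within three, they share no molecule and are not of one class.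

On the second drawing we now circle H10. The other drawing stays unmarked.

The level is ωB97M-V/def2-TZVP on geometries from B3LYP-D3(BJ)/def2-SVP in the gas phase throughout; each barrier is counted from the separated molecules. A frequency calculation at B3LYP-D3(BJ)/def2-SVP gives the zero-point and thermal terms; the temperature is 298.15 K. The barrier of the first reaction, kind by kind, in kcal/mol: 22.8 (electronic energy), 24.3 (with zero-point energy), 23.5 (enthalpy), 35.1 (free energy, harmonic, 1 atm), 33.6 (free energy, low modes after Grimme, 1 M). For the second reaction, in kcal/mol: 27.2 in electronic energy, 25.2 with zero-point energy, 24.5 as an enthalpy, 37.3 as a free energy (harmonic, 1 atm), 35.6 as a free energy (low modes after Grimme, 1 M).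

Each left-hand side on the board holds a pair of separate structures. Moving the standard state from 1 atm to 1 M lowers both free-energy barriers by 1.9 kcal/mol at 298.15 K (RT ln 24.46): in each reaction two molecules become one saddle point. The low modes' treatment after Grimme moves the first reaction's barrier by +0.4 and the second's by +0.2 kcal/mol in the last step, apart from the standard state.

The second reaction's barrier is the higher in both: by 4.4 kcal/mol in electronic energy and by 2.0 kcal/mol in free energy (low modes after Grimme, 1 M), a gap narrower by 2.4 kcal/mol. Zero-point energy gives +3.5, the step to enthalpy -0.1, the step to free energy -1.2 and the last step +0.2 kcal/mol to the first reaction's barrier less the second's: in sum +2.4 kcal/mol, from -4.4 kcal/mol in electronic energy to -2.0 kcal/mol in free energy (low modes after Grimme, 1 M); a plus raises the first reaction's barrier against the second's. The largest of the four parts is that of zero-point energy; among pairs of this kind (a hydrogen at the changing bonds in one reaction alone; both from two molecules to one) drawn as this one is, computed alike, in which one step leads at all, it is that step in 57 of every 100; zero-point energy and the step to free energy pull against each other. With zero-point energy the second reaction's barrier changes by -2.0 and the first reaction's by +1.5 kcal/mol: the lower step, by 3.5 kcal/mol, is the second reaction's.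

The bond O10-H10, which breaks in the second reaction, sits in the hydroxyl group of the enol, on the oxygen attached to C4. In the calculation, the first reaction has eleven modes above 2,500 cm-1 in the two separate molecules and eleven at the saddle point; the second has eight and seven; in both the first count equals the number of bonds to hydrogen atoms; in the second reaction one bond to hydrogen breaks, O10-H10, and one such mode is missing at the saddle point; in the first reaction none breaks and none is missing. Taking the bonds to hydrogen on both drawings, and then everything else, the modes above 2,500 cm-1 move the first reaction's barrier by +0.2 and the second's by -5.6 kcal/mol: the second reaction's part is the lower by 5.8 kcal/mol; all other modes together move the first's by +1.3 and the second's by +3.6 kcal/mol. In our pair, the allene addition and the enol addition, the zero-point step is the lower where a hydrogen is among the atoms whose bonds form or break, as in 67 of 100 pairs of this kind; here every pair of the kind is counted, whichever step leads, and only the two zero-point steps are compared. The modes above 2,500 cm-1 are the stretches of the bonds to hydrogen; in the second reaction the hydrogen whose bond breaks has no such stretch at the saddle point, and that stretch's zero-point energy comes off the barrier; all other modes together take back 2.3 kcal/mol of the 5.8 kcal/mol that the modes above 2,500 cm-1 put between the two zero-point steps.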